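`COC(=O)c1ccc([C@@H:1]2[CH:9]=[CH:7][CH2:10][CH:3]=[CH:11]2)cc1>>COC(=O)c1ccc(-[c:1]2[cH:9][cH:7][cH:10][cH:3][cH:11]2)cc1.[H][H]`

`Fc1c(F)c(F)c([C@H:1]2[CH:9]=[CH:7][CH2:10][CH:3]=[CH:11]2)c(F)c1F>>Fc1c(F)c(F)c(-[c:1]2[cH:9][cH:7][cH:10][cH:3][cH:11]2)c(F)c1F.[H][H]`

Read from left to right, both reactions drawn here are of one class: each is a loss of dihydrogen from a cyclohexa-1,4-diene to an arene.

The two reactants differ in a single group, the aryl substituent on C1: the 4-(methoxycarbonyl)phenyl member carries there a benzene ring with a methyl ester group para to C1, and the pentafluorophenyl member carries a benzene ring with a fluorine atom on each of its five remaining carbons. The rest of the drawing is common to both. Each reactant has a six-membered carbon ring, with C1 joined to C9 and C11, and C10 joined to C7 and C3; C9-C7 and C3-C11 are the two double bonds. C1 bears the aryl group and one hydrogen, H1. C10, opposite C1 in the ring, is a methylene carbon with H10 as one of its two hydrogens. In both reactions the bonds H1-C1 and C10-H10 break and H1-H10 forms. The changed group stands directly on C1, an atom that gives up a bond to hydrogen, and two ring atoms separate C1 from C10 along either side of the ring. The bond between C1 and the group is neither made nor broken. C1-C9, C1-C11, C7-C10 and C10-C3 gain double-bond character, and the six ring atoms end as a benzene ring. The products are dihydrogen and a biphenyl: for the 4-(methoxycarbonyl)phenyl member, one ring of the biphenyl carries the ester group; for the pentafluorophenyl member, one ring carries the five fluorine atoms.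

Two barriers that lie 1.0 kcal/mol or less apart count as too close to call; each structure is the one optimised at B3LYP-D3(BJ)/def2-SVP, whatever the level of its energy; electronic energy and the gas phase apply to every barrier here; the zero of both barriers is the reactant at its lowest located minimum.

At B3LYP-D3(BJ)/def2-SVP one finds a barrier of 45.2 kcal/mol for the 4-(methoxycarbonyl)phenyl member and of 46.3 kcal/mol for the pentafluorophenyl member; between the two lies a gap of 1.1 kcal/mol, the 4-(methoxycarbonyl)phenyl member being the lower.

The barriers at ωB97M-V/def2-TZVP are 48.7 kcal/mol for the 4-(methoxycarbonyl)phenyl member and 49.8 kcal/mol for the pentafluorophenyl member, a gap of 1.1 kcal/mol with the 4-(methoxycarbonyl)phenyl member as the lower.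

From B3LYP-D3(BJ)/def2-SVP to ωB97M-V/def2-TZVP the 4-(methoxycarbonyl)phenyl member's barrier moves by +3.5 kcal/mol and the pentafluorophenyl member's by +3.5 kcal/mol; the gap, the pentafluorophenyl member's barrier less the 4-(methoxycarbonyl)phenyl member's, stays at +1.1 kcal/mol: unchanged to the tenth.

For the 107 pairs counted in this class, which 71 reactions make up, barriers move by 3.6 kcal/mol in the median, gaps by 0.2 kcal/mol, each taken without its sign; in eight of ten pairs the gap moves by 0.4 kcal/mol at most; the order that is called at B3LYP-D3(BJ)/def2-SVP, in 45 pairs, stands at ωB97M-V/def2-TZVP in 40, is turned round in none and is too close to call in 5; this pair is one of those counted.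

For a further pair of this class, carry the gap over from B3LYP-D3(BJ)/def2-SVP to ωB97M-V/def2-TZVP unchanged and allow 0.4 kcal/mol, which covers eight cases of ten; against a gap's 0.2 kcal/mol, a barrier's own median move is 3.6 kcal/mol: twice as much or more; these numbers are on the change of level alone, not on how true either level is.

With 0.0 kcal/mol, the move of this pair's gap lies within the allowance of 0.4 kcal/mol; the pair's order holds: the 4-(methoxycarbonyl)phenyl member has the lower barrier at B3LYP-D3(BJ)/def2-SVP and at ωB97M-V/def2-TZVP.

How often such an estimate holds was counted on some computed cases of the class; for further cases it may hold less often.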